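What happens, bond by bond, in the step `O=[C:5]=[C:6](F)F.CC(C)(C1CC1)[C:8]#[CH:9]>>CC(C)(C1CC1)[C:8]1=[CH:9][C:5](=O)[C:6]1(F)F`, and how high is its barrier?

Two bonds have to form, C6-C8 and C5-C9, and these two close a ring. Nothing has to break outright: C6-C5 drops to a single bond, and C9-C8 goes from a triple bond to a double bond. The step drawn here, read from left to right, is a [2+2] cycloaddition of a ketene with an alkyne to a cyclobutenone. Partner A is `O=[C:5]=[C:6](F)F`, which bears C5 and C6, and partner B is `[CH:9]#[C:8]C(C)(C)C1CC1`, which bears C8 and C9.

Next, the substituents. C6 carries two fluorine atoms, and C5 is double-bonded to the oxygen atom. C9 is the alkyne end with its hydrogen, and C8 is attached to a carbon with two methyl groups and a cyclopropyl ring. Each new bond joins one carbon of partner A to one carbon of partner B: C6 goes to C8, and C5 goes to C9. Several questions are open. Do the two new bonds form at one pace, or does one run ahead? Where between reactants and product does the saddle point lie? What does each partner pay to reach it, and how high is the barrier?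

Begin with the geometry. The optimised saddle point has lengths of 2.83 Å for C6-C8 and 1.95 Å for C5-C9 at the transition state. At the other end of the path stand C6-C8 at 1.53 Å at the product end of the path and C5-C9 at 1.49 Å. By bond order is meant the Wiberg bond order in the IAO basis, by charge the IAO charge, at B3LYP-D3(BJ)/def2-SVP. How far has each new bond come? Here C6-C8 has covered 8% of the way to its product bond order at the transition state, and C5-C9 has covered 34% of the way to its product bond order. For the two existing bonds between the reacting carbons, the calculation has a C6-C5 bond order of 1.48 and a C9-C8 bond order of 2.47. Along the path C5-C9 changes before C6-C8, and the path runs in two stages through a single transition state, with no minimum between them. On average the two forming bonds stand at 21% of their change in bond order at the transition state, and this is an early transition state.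

What charges do C5 and C9 carry as they meet? The calculation places C5 with a charge of 0.33 e at the reactant end of the path and C5 with a charge of 0.27 e at the transition state. For the other atom of that pair it has C9 with a charge of -0.25 e at the reactant end of the path and C9 with a charge of -0.20 e at the transition state.

Now the energies. Unless something else is named, barriers are counted from the complex of the two partners and given in electronic energy, in the gas phase, at PBE0-D3(BJ)/def2-SVP//B3LYP-D3(BJ)/def2-SVP. What does it cost to bend each partner into shape? Here the electronic distortion energy of partner A at B3LYP-D3(BJ)/def2-SVP in the gas phase, 14.4 kcal/mol, is larger than that of partner B, 3.0 kcal/mol. Opposite that cost stands an electronic interaction energy of -16.6 kcal/mol between the two distorted partners at the transition state at B3LYP-D3(BJ)/def2-SVP in the gas phase.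

How high is the barrier? In the calculation, with the saddle point and the minima on both sides kept as optimised at B3LYP-D3(BJ)/def2-SVP, the barrier in electronic energy above the complex of the two partners in the gas phase comes to 6.2 kcal/mol at B3LYP-D3(BJ)/def2-SVP, 6.2 kcal/mol at B3LYP/6-31G(d), 8.1 kcal/mol at M06-2X/6-311+G(d,p), 8.8 kcal/mol at M06-2X/def2-TZVP and 3.9 kcal/mol at PBE0-D3(BJ)/def2-SVP. Where does the step end? It ends with a -77.1 kcal/mol reaction energy at PBE0-D3(BJ)/def2-SVP//B3LYP-D3(BJ)/def2-SVP in the gas phase, in electronic energy, between the minima at the two ends of the path. On the same geometries the more reliable ωB97M-V/def2-TZVP gives this step a reaction energy of -68.0 kcal/mol. ωB97M-V/def2-TZVP also gives this step a barrier of 8.9 kcal/mol, though it may overshoot there.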